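`C/[N:4]=[N+:3](/C)[O-:5].C[C:7]#[CH:8]`

The ring comes first. At the saddle point the reacting atoms form a ring of five: N4, N3, O5, C8 and C7. I build it from the two molecules. In `C/[N:4]=[N+:3](/C)[O-:5]`, N4 and N3 each carry a methyl group, and O5 is bonded to N3. In `[CH:8]#[C:7]C`, C7 carries a methyl group and C8 carries a hydrogen. Two bonds form: N4-C7 and O5-C8. N4-N3 drops to a single bond. C7-C8 drops to a double bond. The product, `CC1=CON(C)N1C`, is drawn with a ring of five atoms.

Now I fix the structures. The saddle point and the minima on both sides were optimised at B3LYP-D3(BJ)/def2-SVP. Every other level here is a single point on those structures. I have three questions. How high is the barrier at each level? What reaction energy does each level give? How far does each level differ from the level of the geometry? I will take the levels one at a time.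

Unless something else is named, an energy here is an electronic energy at B3LYP-D3(BJ)/def2-SVP in the gas phase, and a barrier is counted from the separated molecules. I begin at the level of the geometry. The climb comes out as a 24.0 kcal/mol barrier in electronic energy above the separated molecules at B3LYP-D3(BJ)/def2-SVP in the gas phase. The whole step comes to a reaction energy of -30.9 kcal/mol in electronic energy between the separate, relaxed molecules of the two sides at B3LYP-D3(BJ)/def2-SVP in the gas phase.

Next I take away the dispersion term and keep the rest of the level. This single point gives a 30.6 kcal/mol barrier in electronic energy above the separated molecules at B3LYP/def2-SVP//B3LYP-D3(BJ)/def2-SVP in the gas phase. For the whole step I get a reaction energy of -24.9 kcal/mol in electronic energy between the separate, relaxed molecules of the two sides at B3LYP/def2-SVP//B3LYP-D3(BJ)/def2-SVP in the gas phase. I note the dispersion term on its own: at B3LYP-D3(BJ)/def2-SVP, in electronic energy, the D3(BJ) dispersion term lowers the barrier, counted from the separated molecules, by 6.6 kcal/mol.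

Now I change both the functional and the basis set. This single point gives a 26.8 kcal/mol barrier in electronic energy above the separated molecules at PBE0-D3(BJ)/def2-TZVP//B3LYP-D3(BJ)/def2-SVP in the gas phase. The whole step stands at a reaction energy of -32.1 kcal/mol in electronic energy between the separate, relaxed molecules of the two sides at PBE0-D3(BJ)/def2-TZVP//B3LYP-D3(BJ)/def2-SVP in the gas phase. One shift remains to write down. In electronic energy in the gas phase, the change from B3LYP-D3(BJ)/def2-SVP to PBE0-D3(BJ)/def2-TZVP//B3LYP-D3(BJ)/def2-SVP raises the barrier, counted from the separated molecules, by 2.8 kcal/mol.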